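`CC1(C)C[C@H:2]2[CH:9]=[N:8][C@:7]1(C)[N:3]=[N:5]2`

Read off the drawing, C7 and C2 carry different groups. C7 holds a methyl group and, next to it, a ring carbon with two methyl groups of its own; its other neighbours are N3 and N8. C2 holds one hydrogen and a ring methylene group; its other neighbours are N5 and C9. C9 holds one hydrogen, and N8 holds none.

The reactant, `CC1(C)C[C@H:2]2[CH:9]=[N:8][C@:7]1(C)[N:3]=[N:5]2`, is a bicycle with C2 and C7 as its bridgeheads. Three links of two atoms each run between them: the nitrogen pair N3 and N5, joined by a double bond; the pair C9 and N8, also joined by a double bond; and the saturated link of the methylene group and the carbon with the two methyl groups. Each two of these links close a six-membered ring, so three such rings share the two bridgeheads.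

The reaction is `CC1(C)C[C@H:2]2[CH:9]=[N:8][C@:7]1(C)[N:3]=[N:5]2>>CC1(C)C[CH:2]=[CH:9][N:8]=[C:7]1C.[N:5]#[N:3]`. C7-N3 breaks and N5-C2 breaks, and N3-N5 becomes the triple bond of dinitrogen, `N#N`, which leaves the bicycle. In the same step, C7-N8 rises to a double bond, C9-N8 drops to a single bond, and C2-C9 rises to a double bond. As drawn, no new link forms between atoms that were apart.

What remains is `C[C:7]1=[N:8][CH:9]=[CH:2]CC1(C)C`, a single six-membered ring that runs through C7, N8, C9, C2, the methylene group and the carbon with the two methyl groups. The methyl group on C7 now stands on a carbon doubly bonded to N8. The two methyl groups stay on their carbon, next to C7. The methylene group stays on C2, and C2 and C9 each keep their hydrogen.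

As drawn, this reaction is a retro-Diels-Alder loss of dinitrogen from the bicyclic adduct of an azine and an alkene; a card of that class is counted over 40 such reactions that we have computed ourselves, each with a path that joins its two ends; all of them start from the adduct of a 1,2,4-triazine and a 1,1-disubstituted alkene. At ωB97M-V/def2-TZVP//B3LYP-D3(BJ)/def2-SVP in the gas phase, all energies are electronic; a barrier counts from the minimum at the reactant end of the path. From 9.3 kcal/mol to 11.2 kcal/mol run the middle eight tenths of the card's barriers; the median of all is 10.2 kcal/mol. How far such an estimate carries, the members show: left out in turn and given the median of the others, they are missed by 0.7 kcal/mol on the mean; for 100% of them the estimate lies within two kcal/mol. Left out in its turn, this reaction is given 10.3 kcal/mol. Calculated, the barrier is 10.0 kcal/mol. That lies inside the span of the card's middle eight tenths. The estimate missed by 0.3 kcal/mol, too high; that is smaller than the card's mean error of 0.7 kcal/mol. At the saddle point, for C7-N3 eight of ten of the card's reactions have 1.80 Å to 1.87 Å, the card estimates 1.82 Å, and the calculation gives 1.80 Å; for N5-C2 eight of ten of the card's reactions have 1.77 Å to 1.84 Å, the card estimates 1.82 Å, and the calculation gives 1.83 Å. Judged by how far the bond changes have come, the transition state is early.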